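Study notes on this step: `Clc1cccc([N:7]=[N+:3]=[N-:6])c1.COC[C:1]#[CH:2]>>COC[c:1]1[n:6][n:3][n:7](-c2cccc(Cl)c2)[cH:2]1`. Start with who sits where. N7 carries the benzene ring, whose chlorine stands meta to the azide. N3 is the central nitrogen with the formal plus charge, and N6 is the terminal nitrogen with the formal minus charge. On the alkyne, C1 bears the methoxymethyl group and C2 bears a hydrogen. N7-C2 and N6-C1 are the two bonds that form. The ring of the drawn product has five atoms, with the aryl group on a nitrogen and the methoxymethyl group on a carbon.

As drawn, from left to right, this step is a 1,3-dipolar cycloaddition of an azide to an alkyne.

The forecaster reasoned that the meta chlorine would have a small net effect on the barrier. The forecaster judged the methoxymethyl group weakly donating, so the alkyne should behave like a simple terminal one. It reasoned that the linear azide would have to bend and, mistakenly, that the alkyne carbons would have to pyramidalise on the way up; alkyne carbons instead bend from linear towards trigonal planar. For the reaction energy it expected a strongly favourable value. It reasoned that two pi bonds would be exchanged for two sigma bonds and that the aryl group would end up conjugated with the new ring.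

Now the height of the climb. Unless something else is named, an energy here is an electronic energy at ωB97M-V/def2-TZVP on geometries from B3LYP-D3(BJ)/def2-SVP in the gas phase and a barrier is counted from the separated molecules. For this azide and alkyne, the calculation gives a barrier that comes to 18.7 kcal/mol in electronic energy above the separated molecules at ωB97M-V/def2-TZVP//B3LYP-D3(BJ)/def2-SVP in the gas phase. The blind forecast of 25.0 kcal/mol for the barrier in electronic energy above the separated molecules at ωB97M-V/def2-TZVP//B3LYP-D3(BJ)/def2-SVP in the gas phase was 6.3 kcal/mol too high.

Next, the same structures at other levels. With the saddle point and the minima on both sides kept as optimised at B3LYP-D3(BJ)/def2-SVP, the barrier in electronic energy above the separated molecules in the gas phase comes to 12.8 kcal/mol at B3LYP-D3(BJ)/def2-SVP, 16.6 kcal/mol at B3LYP/6-31G(d), 11.3 kcal/mol at B3LYP-D3(BJ)/6-31G(d), 18.8 kcal/mol at M06-2X/6-311+G(d,p) and 18.7 kcal/mol at ωB97M-V/def2-TZVP. Now each as a shift against the level that the geometries came from. Starting down the list, going from B3LYP-D3(BJ)/def2-SVP to B3LYP/6-31G(d)//B3LYP-D3(BJ)/def2-SVP, in electronic energy in the gas phase, raises the barrier, counted from the separated molecules, by 3.8 kcal/mol. Next on the list, going from B3LYP-D3(BJ)/def2-SVP to B3LYP-D3(BJ)/6-31G(d)//B3LYP-D3(BJ)/def2-SVP, in electronic energy in the gas phase, lowers the barrier, counted from the separated molecules, by 1.5 kcal/mol. For the remaining comparison, going from B3LYP-D3(BJ)/def2-SVP to M06-2X/6-311+G(d,p)//B3LYP-D3(BJ)/def2-SVP, in electronic energy in the gas phase, raises the barrier, counted from the separated molecules, by 6.0 kcal/mol.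

Last among the variations come the continuum models, one at a time. The barrier, counted from the separated molecules, rises by 1.7 kcal/mol on the way from the gas phase into a conductor-like polarizable continuum model of acetonitrile, at B3LYP-D3(BJ)/def2-SVP, in electronic energy. With the other model of that solvent, the barrier, counted from the separated molecules, moves by 0.4 kcal/mol on the way from the gas phase into the SMD (solvation model based on density) continuum model of acetonitrile, at B3LYP-D3(BJ)/def2-SVP, in electronic energy: the two values count as about the same. Changing solvent, the barrier, counted from the separated molecules, moves by 1.0 kcal/mol on the way from the gas phase into a conductor-like polarizable continuum model of toluene, at B3LYP-D3(BJ)/def2-SVP, in electronic energy: the two values count as about the same. And with its other model, the barrier, counted from the separated molecules, moves by 0.4 kcal/mol on the way from the gas phase into the SMD (solvation model based on density) continuum model of toluene, at B3LYP-D3(BJ)/def2-SVP, in electronic energy: the two values count as about the same.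

That leaves the question of where the step leads. The path ends with a reaction energy of -67.4 kcal/mol in electronic energy between the minima at the two ends of the path at B3LYP-D3(BJ)/def2-SVP in the gas phase. The same path also has a reaction energy of -69.0 kcal/mol in electronic energy between the minima at the two ends of the path at ωB97M-V/def2-TZVP//B3LYP-D3(BJ)/def2-SVP in the gas phase. The step also shows a reaction energy of -72.7 kcal/mol in electronic energy between the separate, relaxed molecules of the two sides at ωB97M-V/def2-TZVP//B3LYP-D3(BJ)/def2-SVP in the gas phase. The blind forecast of -61.0 kcal/mol for the reaction energy in electronic energy between the separate, relaxed molecules of the two sides at ωB97M-V/def2-TZVP//B3LYP-D3(BJ)/def2-SVP in the gas phase was 11.7 kcal/mol too high.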